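`CS[C:6](=[S:4])[O:2][c:7]1ccccc1C(C)=O>>CS[C:6]([S:4][c:7]1ccccc1C(C)=O)=[O:2]`

`CS[C:6](=[S:4])[O:2][c:7]1ccccc1-c1ccc(Br)cc1>>CS[C:6]([S:4][c:7]1ccccc1-c1ccc(Br)cc1)=[O:2]`

As drawn, from left to right, either reaction is a 1,3 shift of an aryl group from oxygen to sulfur in O-aryl thiono compounds.

What stays the same in both: a benzene ring whose carbon C7 carries O2, with O2 bonded on to C6, and C6 double-bonded to S4 and carrying a methylthio group. The reacting chain is C7, O2, C6, S4, drawn identically in the acetyl member and the 4-bromophenyl member. In both reactions C7-S4 forms and C7-O2 breaks: the ring carbon C7 ends up on sulfur in place of oxygen. In the same step C6-S4 drops to a single bond and O2-C6 rises to a double bond. The methylthio group stays on C6, and no bond to it changes as drawn.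

The one thing changed is the group on the ring carbon next to C7, ortho to the reacting position. Note for later: it stands on a neighbour of C7, on no atom that forms or breaks a bond itself. In the acetyl member that group is an acetyl group, attached through its carbonyl carbon, which also bears a methyl group. In the 4-bromophenyl member it is a second benzene ring, joined by a carbon-carbon single bond, with bromine on the ring carbon opposite that link.

The products: in each member C7 carries S4, S4 is bonded to C6, and C6 bears the double-bonded O2 and the methylthio group, with the changed group still on the ring carbon next to C7.

Each structure is optimised at B3LYP-D3(BJ)/def2-SVP, and the harmonic frequencies are computed on it at the same level; two barriers that lie 1.0 kcal/mol or less apart count as too close to call; the two barriers have the same kind of zero: the reactant at its lowest located minimum; every barrier below is computed at B3LYP-D3(BJ)/def2-SVP in the gas phase; the free energies are for 298.15 K, each molecule taken as an ideal gas at 1 atm.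

For the acetyl member the barrier in electronic energy is 38.7 kcal/mol, for the 4-bromophenyl member it is 40.8 kcal/mol; the acetyl member's is the lower by 2.1 kcal/mol.

The acetyl member's barrier stands at 37.4 kcal/mol and the 4-bromophenyl member's at 39.4 kcal/mol in free energy; the gap is 2.0 kcal/mol, and the lower barrier is the acetyl member's.

From electronic energy to free energy the acetyl member's barrier moves by -1.3 kcal/mol and the 4-bromophenyl member's by -1.4 kcal/mol; the gap, the 4-bromophenyl member's barrier less the acetyl member's, goes from +2.1 kcal/mol to +2.0 kcal/mol: a move of 0.1 kcal/mol.

Over 160 counted pairs, made of 145 reactions of this class, the sizes of the moves have these medians: 1.4 kcal/mol for a barrier, 0.3 kcal/mol for a gap; for eight of ten gaps the move is 0.5 kcal/mol or less; where the gap is called in electronic energy, in 41 pairs, the order holds in free energy in 29, turns in none and is too close to call in 12; this pair is among those counted.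

If a further pair of this class is in question, the gap in electronic energy carries over to free energy as it is, within 0.5 kcal/mol in eight cases of ten; against a gap's 0.3 kcal/mol, a barrier's own median move is 1.4 kcal/mol: twice as much or more; the 0.5 kcal/mol comes from the spread of the gaps' moves and says nothing of the error of the harmonic treatment.

This pair's own move of the gap, 0.1 kcal/mol, lies within the 0.5 kcal/mol that covers eight cases of ten; the order of the two holds, with the acetyl member the lower in electronic energy as in free energy.

How often such an estimate holds was counted on some computed cases of the class; for further cases it may hold less often.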